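Read the reaction with me, just as it is drawn: `C1CN([C@H](c2n1c(C1CC1)n[c:4]2[Cl:3])CCc1cccc(c1)C(F)(F)F)[C@H](c1ccccc1)C(NC)=O.C[S-:8]>>C(C[C@@H]1N(CCn2c1[c:4](nc2C1CC1)[S:8]C)[C@@H](C(NC)=O)c1ccccc1)c1cc(ccc1)C(F)(F)F.[Cl-:3]`. What sits on C4? Cl3 sits there. C4 is a ring carbon, and its two ring neighbours are a nitrogen and a carbon. The cyclopropyl group stands on the ring carbon beyond that nitrogen. The other ring neighbour of C4 is bonded to a saturated ring carbon, which carries the chain ending in the aryl ring with the trifluoromethyl group. And the attacking partner? S8 carries a methyl group and the negative charge. C4-S8 forms and C4-Cl3 breaks. In the product, S8 stands on C4 and Cl3 is a chloride anion.

The step is an attack of an anionic nucleophile at an aromatic carbon that bears a halogen.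

So what is open? How high is the barrier of this step? Is that height one number or several? Which kind of energy do you quote, and from where do you count?

Here is our convention: the zero is the separated molecules, with gas-phase electronic energy, where nothing else is named. The neural network potential OrbMol v2 gave the energies and structures.

How high is it, then? On this convention the step has a barrier that comes to 4.8 kcal/mol above the separate molecules, in electronic energy. One starting conformer underlies the barrier.

What happens when you leave the bare electronic energy behind? One term needs a word here. The treatment of low modes after Grimme gives each vibration an entropy between that of a harmonic oscillator and that of a free rotor, the softer the vibration the closer to the rotor, while zero-point energy and enthalpy stay harmonic. With the thermal terms in, the step has a barrier that comes to 16.7 kcal/mol above the separate molecules, in free energy (low modes after Grimme, 298 K, 1 atm). The barrier from the separate molecules goes up by 11.9 kcal/mol as free energy replaces electronic energy.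

Now, from where do you count? You have two partners, and they also form a bound pair, which gives you a second zero. On that count the step has a barrier that comes to 43.2 kcal/mol above the complex of both partners, in electronic energy. From the complex of the two partners the electronic barrier is 38.4 kcal/mol higher than from the separate molecules. With the thermal terms back in, this count gives a barrier that comes to 42.7 kcal/mol above the complex of the two partners, in free energy.

And where does the step lead? This step has a -16.3 kcal/mol reaction energy from one end of the path to the other, the products staying together as one complex (a count from the complex of the reactants, not from the isolated molecules), in electronic energy. The potential was built to copy ωB97M-V with def2-TZVPD. The energy of the saddle point was lowered by three tenths of a kcal/mol, to match DFT on steps of this kind.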